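Could you walk me through this step, `Fc1cccc([C:1]#[N+:5][N-:4][C:3]2=[C:2]([CH3:10])CCC2)c1>>Fc1cccc(/[CH:1]=[N:5]/[N:4]=[C:3]2/CCC[C:2]2=[CH2:10])c1`, one bond at a time?

Gladly, and we start with what the drawing gives. C1 carries the fluorophenyl ring and is triply bonded to N5, which bears the formal positive charge. Next to it stands N4 with the formal negative charge, and N4 is attached to C3. C3 belongs to a five-membered carbon ring and is double-bonded to C2. C2 holds the methyl group, whose carbon is C10, and one of the hydrogens of that methyl group is H10.

Now read the right-hand side. The former H10 stands on C1, so H10-C1 forms and H10-C10 breaks. C10-C2 rises to a double bond, C2-C3 drops to a single bond, C3-N4 rises to a double bond, and N5-C1 is triple on the left and double on the right. The step drawn here, read from left to right, is a [1,6] shift of hydrogen from a methyl group, cis to the dipole on the far carbon of the vinyl group, to the nitrile carbon of an N-vinyl nitrile imine, giving an azine. This shift is one of two rival steps of this nitrile imine, and this calculation does not show it to beat the other, ring closure to a 4H-pyrazole.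

How long are the two bonds to H10 at the transition state? For reference, the optimised structures have H10-C10 measuring 1.11 Å at the reactant end of the path and H10-C1 measuring 1.10 Å at the product end of the path. The hydrogen in transit shows 1.38 Å for H10-C1 and 1.35 Å for H10-C10 at the transition state, and its motion appears as a single imaginary frequency of 1333i cm-1.

For the next questions, by bond order is meant the Wiberg bond order in the IAO basis, by charge the IAO charge, at B3LYP-D3(BJ)/def2-SVP. How far has each of the two bonds come, and does one of them stand further along? H10-C1 has covered 46% of the way to its product bond order at the transition state, and H10-C10 has covered 48% of the way to its product bond order. At the transition state, H10-C10 and H10-C1 are about equally far along. This is a central transition state, and the path has a single stage.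

What about the chain of heavy atoms at that point? It shows C10-C2 with a bond order of 1.28 at the transition state, C3-N4 with a bond order of 1.29 and C2-C3 with a bond order of 1.46. At the far end of the chain stands N5-C1 with a bond order of 1.89.

Does the charge on the travelling hydrogen change on the way? The calculation places 0.13 e on H10 at the reactant end of the path and 0.12 e on H10 at the transition state.

That leaves the energy: how high is the climb, and where does the step end? For these two answers, unless the sentence names something else, read every energy as electronic energy at PBE0-D3(BJ)/def2-SVP on geometries from B3LYP-D3(BJ)/def2-SVP in the gas phase and every barrier as measured from the minimum at the reactant end of the path. The climb to the saddle point comes out as a 22.4 kcal/mol barrier above the minimum at the reactant end of the path, in electronic energy at PBE0-D3(BJ)/def2-SVP//B3LYP-D3(BJ)/def2-SVP in the gas phase. For the azine `C=C1CCC/C1=N/N=C/c1cccc(F)c1`, the calculation has a reaction energy that comes to -22.5 kcal/mol between the minima at the two ends of the path, in electronic energy at PBE0-D3(BJ)/def2-SVP//B3LYP-D3(BJ)/def2-SVP in the gas phase. On the same geometries the more reliable ωB97M-V/def2-TZVP gives this step a reaction energy of -31.0 kcal/mol.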